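What bonds change when propenal meets dihydropyran, and how high is the barrier of that step?

Let us begin with what the drawing holds: `[CH2:4]=[CH:7][CH:1]=[O:2].C1CO[CH:3]=[CH:9]C1>>C1CO[C@H:3]2[O:2][CH:1]=[CH:7][CH2:4][C@H:9]2C1`. As drawn, from left to right, this step is a hetero-Diels-Alder reaction of a heterodiene with an alkene.

Propenal is an open chain. It runs from the methylene end C4 through C7, which bears one hydrogen, to the aldehyde carbon C1, which bears one hydrogen and the oxygen O2. Its two double bonds are C4-C7 and C1-O2, and the single bond C7-C1 joins them. Dihydropyran is a ring of six atoms: one oxygen, three methylene groups and the two alkene carbons C3 and C9. C3 bears the ring oxygen and one hydrogen. C9 bears one hydrogen and a ring methylene group. The two ends of this double bond therefore differ: oxygen sits on C3, carbon on C9.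

Now to the changes. Two bonds form. The new bond C4-C9 joins the methylene end of propenal to the alkene carbon that carries the methylene group. The new bond O2-C3 joins the aldehyde oxygen to the alkene carbon that carries the ring oxygen. In the same step, C4-C7, C1-O2 and C9-C3 each drop to a single bond, and C7-C1 rises to a double bond. At the saddle point the reacting atoms form a ring of six atoms, and the shape is endo.

The product holds a new six-membered ring containing O2, fused to the old ring through C3 and C9. C3 now bears two oxygens and one hydrogen, and O2 sits on the new double bond at C1.

Barriers from the separated molecules, in electronic energy, in the gas phase, on geometries optimised at B3LYP-D3(BJ)/def2-SVP. Between B3LYP-D3(BJ)/def2-SVP and ωB97M-V/def2-TZVP this step's barrier moves by +6.7 kcal/mol: from 17.0 kcal/mol to 23.7 kcal/mol. The 153 steps of its class computed alike show +7.1 kcal/mol in the median for that change, eight of ten between +6.2 kcal/mol and +8.0 kcal/mol: this step lies inside that span. The barrier at B3LYP-D3(BJ)/def2-SVP with the class's median added came within 0.9 kcal/mol of the barrier at ωB97M-V/def2-TZVP in eight of ten or more of these steps: allow for as much on a next step of the class. Held against this step: the sum, 24.1 kcal/mol, lies 0.4 kcal/mol from the barrier at ωB97M-V/def2-TZVP, 23.7 kcal/mol: inside the allowance.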